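What can be read off before any number? As drawn, `C[CH:3]=[N+:7]=[N-:6].c1coc([C:2]#[CH:1])n1>>C[C@H:3]1[N:7]=[N:6][C:2](c2ncco2)=[CH:1]1` joins the diazo compound `C[CH:3]=[N+:7]=[N-:6]` to the alkyne `[CH:1]#[C:2]c1ncco1`: C3-C1 and N6-C2 form, and a ring of five atoms closes. C3 carries a hydrogen and the methyl group, C1 carries a hydrogen, and C2 carries the oxazole ring. In the second member, `CN(C)C(=O)[CH:3]=[N+:7]=[N-:6]`, a dimethylcarbamoyl group stands in place of the methyl group, and the alkyne is unchanged. The change therefore sits on C3 itself, an atom that gains a bond.

What should such a change do? The forecaster expected the methyl group to raise the dipole's occupied orbital and make C3 more nucleophilic. The forecaster expected the dimethylcarbamoyl group to lower that orbital and pull electron density away from C3. The forecaster reasoned that the carbonyl would stabilise the reactant by taking up negative charge on its oxygen, and that part of this stabilisation would be sacrificed as the dipole bends. The forecaster concluded that the methyl member would have the lower barrier and estimated the gap between the two.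

The level is ωB97M-V/def2-TZVP//B3LYP-D3(BJ)/def2-SVP in the gas phase and the energies are given in electronic energy, unless something else is named; a barrier is counted from the separated molecules. The blind forecast that the methyl member would have the lower barrier holds: the barrier in electronic energy above the separated molecules at ωB97M-V/def2-TZVP//B3LYP-D3(BJ)/def2-SVP in the gas phase for the dimethylcarbamoyl member, 18.4 kcal/mol, is higher than that for the methyl member, 11.6 kcal/mol. On the size of the gap, the blind forecast of 3.0 kcal/mol for the gap by which the methyl member would lie below the other, both barriers taken in electronic energy above the separated molecules at ωB97M-V/def2-TZVP//B3LYP-D3(BJ)/def2-SVP in the gas phase, came out 3.8 kcal/mol too small. Taken from one member to the other, the barrier in electronic energy above the separated molecules at ωB97M-V/def2-TZVP//B3LYP-D3(BJ)/def2-SVP in the gas phase of the dimethylcarbamoyl member lies 6.8 kcal/mol above that of the methyl member.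

What has to be known about each transition state? In both members the reacting atoms form a ring of five atoms, and in the dimethylcarbamoyl member the carbonyl group on C3 is s-trans. By bond order is meant the Wiberg bond order in the IAO basis, by charge the IAO charge, at B3LYP-D3(BJ)/def2-SVP. The varied group stands on C3, and the new bond at that atom is C3-C1. How long is it at each saddle point? C3-C1 at the transition state of the methyl member, 2.17 Å, is longer than that bond at the transition state of the dimethylcarbamoyl member, 2.10 Å. And the bond at the other end of the ring? The optimised structures show an N6-C2 distance of 2.53 Å at the transition state of the methyl member and an N6-C2 distance of 2.50 Å at the transition state of the dimethylcarbamoyl member.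

How evenly do the two bonds form in each member? C3-C1 is further along than N6-C2 at the transition state of the methyl member, and C3-C1 is further along than N6-C2 at the transition state of the dimethylcarbamoyl member. As for the position on the path, the transition state is early in both members.

What charge sits on the atom that carries the change? The charge on C3 at the transition state of the dimethylcarbamoyl member, -0.16 e, is more negative than that at the transition state of the methyl member, -0.12 e. Elsewhere in the ring, the two members are about the same in the charge on N6, the charge on C1 and the charge on C2, all at the transition state.

Where does the step end? In the calculation, the reaction energy in electronic energy between the separate, relaxed molecules of the two sides at ωB97M-V/def2-TZVP//B3LYP-D3(BJ)/def2-SVP in the gas phase for the methyl member, -61.8 kcal/mol, is lower than that for the dimethylcarbamoyl member, -52.6 kcal/mol.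

Does the C3-C1 distance go along with the barrier here?

In this pair the lower barrier in electronic energy above the separated molecules at ωB97M-V/def2-TZVP//B3LYP-D3(BJ)/def2-SVP in the gas phase goes with the longer C3-C1 distance at the transition state.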